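The step in front of me: `C[C:5]#[N+:1][CH2-:6].COC(=O)C[N:3]=[CH2:7]>>COC(=O)C[N:3]1[CH2:6][N:1]=[C:5](C)[CH2:7]1`. Two bonds have to form, C5-C7 and C6-N3. C7-N3 drops to a single bond, and C5-N1 drops from a triple to a double bond. The product is a five-membered ring. The step drawn here, read from left to right, is a 1,3-dipolar cycloaddition of a nitrile ylide to an imine. Partner A is `[CH2-:6][N+:1]#[C:5]C`, which bears N1, C5 and C6, and partner B is `[CH2:7]=[N:3]CC(=O)OC`, which bears N3 and C7.

Now I look at what sits around the reacting atoms. C5 carries a methyl group. C6 and C7 are bare methylene ends. N3 carries a methylene that leads to the ester group. As drawn, partner A has a formal plus on N1 and a formal minus on C6.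

I write down what is open. How far apart are the reacting atoms at the saddle point? How far has each bond come there? Which partner gives electrons? What does it cost to bend each partner into shape?

I take the geometry now. The optimised transition state has C5-C7 at 2.24 Å and C6-N3 at 2.55 Å at the transition state. For scale, the path ends with a C5-C7 distance of 1.53 Å at the product end of the path and a C6-N3 distance of 1.47 Å.

Next I turn to bond orders. Charges are IAO charges and bond orders are Wiberg bond orders in the IAO basis, at B3LYP-D3(BJ)/def2-SVP. The new bonds stand at C5-C7 with a bond order of 0.31 at the transition state and C6-N3 with a bond order of 0.19. The existing bonds carry C7-N3 with a bond order of 1.67 and C6-N1 with a bond order of 1.52. The two forming bonds have made 25% of their change in bond order on average. The saddle point is early. The path runs in one stage.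

What motion crosses the saddle point? The structure has a single imaginary frequency of 263i cm-1. C5-C7 makes up 49% of the stretching of the two forming bonds in the imaginary mode, and C6-N3 makes up 51% of the stretching of the two forming bonds in the imaginary mode.

I follow the electrons next. Partner A has given up 0.19 e of charge at the transition state, and partner B has taken up 0.19 e of charge at the transition state. I check the frontier orbitals as well. The gap from the HOMO of partner A to the LUMO of partner B at B3LYP-D3(BJ)/def2-SVP, 4.7 eV, is smaller than the gap from the HOMO of partner B to the LUMO of partner A at B3LYP-D3(BJ)/def2-SVP, 7.0 eV.

Now the energy. Unless something else is named, an energy here is an electronic energy at ωB97M-V/def2-TZVP on geometries from B3LYP-D3(BJ)/def2-SVP in the gas phase and a barrier is counted from the complex of the two partners. How high is the climb? The calculation gives an 8.0 kcal/mol barrier in electronic energy above the complex of the two partners at ωB97M-V/def2-TZVP//B3LYP-D3(BJ)/def2-SVP in the gas phase.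

What does the bending cost? The electronic distortion energy of partner A at B3LYP-D3(BJ)/def2-SVP in the gas phase, 9.5 kcal/mol, is larger than that of partner B, 5.4 kcal/mol. Once the two bent partners meet, the computed result is an electronic interaction energy of -17.0 kcal/mol between the two distorted partners at the transition state at B3LYP-D3(BJ)/def2-SVP in the gas phase.

Where does the step end? It closes with a reaction energy of -66.7 kcal/mol in electronic energy between the minima at the two ends of the path at ωB97M-V/def2-TZVP//B3LYP-D3(BJ)/def2-SVP in the gas phase.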